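The forecaster's first look went to the drawn step, `COC(=O)[C:5]1=[C:2](OC)[CH2:3][S:1](=O)(=O)[CH2:4]1>>COC(=O)[C:5]([C:2](OC)=[CH2:3])=[CH2:4].O=[S:1]=O`. It thought at once of a ring giving up its sulfur, with both carbon neighbours letting go in one move. The step drawn here, read from left to right, is a cheletropic loss of sulfur dioxide from a 3-sulfolene to a diene.

The rest can be read off the drawing. The ring has five atoms: S1, C3, C2, C5 and C4, in that order around the ring. S1 carries two oxygens and sits between the two methylene carbons, C3 and C4. C2 and C5 share the ring double bond. C2 carries the methoxy group and stands next to C3, while C5 carries the ester group and stands next to C4. On the way to the product, C3-S1 and C4-S1 break, C2-C5 drops to a single bond, and C3-C2 and C5-C4 each rise to a double bond. What leaves the molecule is `O=S=O`, and what stays is the diene `[CH2:3]=[C:2](OC)[C:5](=[CH2:4])C(=O)OC`, with a methylene end on C2 and another on C5.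

The forecaster reasoned that both carbon-sulfur bonds should break in one transition state. It reasoned that the barrier should come from two strong sigma bonds being cleaved, and that the gain in conjugation and in free sulfur dioxide would be collected only late. The forecaster thought that the two substituents should pull the breaking bonds out of step. It argued that C4-S1 should stretch further, since electron deficiency or radical character at C4 would spread as allylic character onto C2, where the methoxy oxygen could donate into it. Stretching C3-S1 would instead push that character onto C5, and the forecaster thought the ester group there would not welcome it. It expected both bonds to be clearly stretched in the single transition state, with C4-S1 the longer of the two and C3-S1 trailing. The forecaster concluded that the stretch in the two bonds would place the transition state in the central part of the path.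

Now the calculation. What follows is electronic energy at ωB97X-D/def2-SVP on geometries from B3LYP-D3(BJ)/def2-SVP in the gas phase wherever nothing else is named, with each barrier counted from the minimum at the reactant end of the path. From ring to diene, the path has a single stage. The two ends of that path are separated by a reaction energy of 5.4 kcal/mol in electronic energy between the minima at the two ends of the path at ωB97X-D/def2-SVP//B3LYP-D3(BJ)/def2-SVP in the gas phase. The climb to the transition state comes out as a 28.5 kcal/mol barrier in electronic energy above the minimum at the reactant end of the path at ωB97X-D/def2-SVP//B3LYP-D3(BJ)/def2-SVP in the gas phase. The blind forecast of 33.0 kcal/mol for the barrier in electronic energy above the minimum at the reactant end of the path at ωB97X-D/def2-SVP//B3LYP-D3(BJ)/def2-SVP in the gas phase lies 4.5 kcal/mol over the calculated value.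

Turn to the bonds to sulfur. The optimised ring has C3-S1 measuring 1.84 Å at the reactant end of the path. The optimised transition state has C3-S1 measuring 2.14 Å at the transition state. The forecast of 2.15 Å for C3-S1 is 0.01 Å longer than the calculated value and counts as a hit. The other side of the ring has C4-S1 measuring 1.82 Å at the reactant end of the path, and the saddle point has C4-S1 measuring 2.42 Å at the transition state. The forecast of 2.45 Å for C4-S1 is 0.03 Å longer than the calculated value and counts as a hit.

The remaining question is the look of the transition state. By bond order is meant the Wiberg bond order in the IAO basis, by charge the IAO charge, at B3LYP-D3(BJ)/def2-SVP. The saddle point shows C3-S1 with a bond order of 0.45 at the transition state and C4-S1 with a bond order of 0.30. In the carbon frame the same structure has C3-C2 with a bond order of 1.25, C5-C4 with a bond order of 1.41 and C2-C5 with a bond order of 1.32. The charge on sulfur runs from 1.93 e on S1 at the reactant end of the path to 1.53 e on S1 at the transition state. On one methylene carbon it runs from -0.48 e on C3 at the reactant end of the path to -0.43 e on C3 at the transition state. On the other it runs from -0.43 e on C4 at the reactant end of the path to -0.27 e on C4 at the transition state. C3-S1 stands at 43% of its change in bond order, and C4-S1 stands at 61% of its change in bond order. The two breaking bonds have made 52% of their change in bond order on average, alongside a synchronicity of 0.83 at the transition state. The blind forecast that the transition state would be central holds: the transition state is central.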